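The reactant, `COC(=O)O[C:8]1=[C:1](Cl)[C:4](=[O:7])[C:9](=[O:5])[O:6]1`, is built on a five-membered ring. C8 carries the carbonate group through an oxygen and is doubly bonded to C1, which carries the chlorine. C4 and C9 are neighbouring carbonyl carbons, with O7 on C4 and O5 on C9. The ring oxygen O6 links C9 back to C8.

What happens to this ring? The step as drawn is `COC(=O)O[C:8]1=[C:1](Cl)[C:4](=[O:7])[C:9](=[O:5])[O:6]1>>COC(=O)O[C:8]([C:1](Cl)=[C:4]=[O:7])=[O:6].[C-:9]#[O+:5]`. As drawn, from left to right, this step is a loss of carbon monoxide from a furan-2,3-dione to an alpha-oxoketene.

Which bonds have to change? O6-C9 breaks, and C9-C4 breaks. C9 leaves with O5 as carbon monoxide. C4-C1 rises to a double bond, C1-C8 drops to a single bond, and O6-C8 rises to a double bond. The chlorine stays on C1, the carbonate group stays on C8, and O7 stands at the end of the ketene.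

What would one expect of the climb from these structures alone? The forecaster pictured both ring bonds of C9 breaking in one concerted motion. It reasoned that the neighbouring carbonyl groups would weaken them. It expected the growing triple bond of carbon monoxide and the emerging ketene to help the saddle point. It judged that leaving a conjugated ring would still cost energy.

And what would one expect of the products? The forecaster expected them to lie above the reactant in electronic energy. It reasoned that two ring bonds would be traded for a new double bond in the ketene and extra bond order in carbon monoxide. It thought that the lost ring conjugation and the high energy of the ketene would outweigh the stable carbon monoxide.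

How high is the saddle point? The count needs a convention: barriers are counted from the reactant at its lowest located minimum; unless something else is named they are given in electronic energy, in the gas phase, at ωB97M-V/def2-TZVP//B3LYP-D3(BJ)/def2-SVP. For this loss of carbon monoxide the calculation gives a barrier of 21.1 kcal/mol in electronic energy above the reactant at its lowest located minimum at ωB97M-V/def2-TZVP//B3LYP-D3(BJ)/def2-SVP in the gas phase. On the height of the climb, the blind forecast of 33.0 kcal/mol for the barrier in electronic energy above the reactant at its lowest located minimum at ωB97M-V/def2-TZVP//B3LYP-D3(BJ)/def2-SVP in the gas phase came out 11.9 kcal/mol too high.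

From where else can the count start? The path has a starting point of its own, and from it the climb comes out as a barrier of 21.1 kcal/mol in electronic energy above the minimum at the reactant end of the path at ωB97M-V/def2-TZVP//B3LYP-D3(BJ)/def2-SVP in the gas phase.

What does the choice of method do to the number? Keeping the structures of the saddle point and of the minima on both sides as B3LYP-D3(BJ)/def2-SVP gave them, the barrier in electronic energy above the reactant at its lowest located minimum in the gas phase is 21.2 kcal/mol at B3LYP-D3(BJ)/def2-SVP, 20.3 kcal/mol at B3LYP-D3(BJ)/6-31G(d), 20.7 kcal/mol at M06-2X/6-311+G(d,p), 22.0 kcal/mol at M06-2X/def2-TZVP and 21.1 kcal/mol at ωB97M-V/def2-TZVP. Each of these can be set against the level of the geometry. Going from B3LYP-D3(BJ)/def2-SVP to B3LYP-D3(BJ)/6-31G(d)//B3LYP-D3(BJ)/def2-SVP, in electronic energy in the gas phase, moves the barrier, counted from the reactant at its lowest located minimum, by 0.9 kcal/mol, which counts as about the same. Likewise, going from B3LYP-D3(BJ)/def2-SVP to M06-2X/6-311+G(d,p)//B3LYP-D3(BJ)/def2-SVP, in electronic energy in the gas phase, moves the barrier, counted from the reactant at its lowest located minimum, by 0.5 kcal/mol, which counts as about the same. In the same way, going from B3LYP-D3(BJ)/def2-SVP to M06-2X/def2-TZVP//B3LYP-D3(BJ)/def2-SVP, in electronic energy in the gas phase, moves the barrier, counted from the reactant at its lowest located minimum, by 0.8 kcal/mol, which counts as about the same.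

What does a surrounding continuum do? Going from the gas phase to a conductor-like polarizable continuum model of acetonitrile at B3LYP-D3(BJ)/def2-SVP, in electronic energy, raises the barrier, counted from the reactant at its lowest located minimum, by 1.5 kcal/mol. With the second model of that solvent, going from the gas phase to the SMD (solvation model based on density) continuum model of acetonitrile at B3LYP-D3(BJ)/def2-SVP, in electronic energy, raises the barrier, counted from the reactant at its lowest located minimum, by 2.8 kcal/mol. Going from the gas phase to a conductor-like polarizable continuum model of toluene at B3LYP-D3(BJ)/def2-SVP, in electronic energy, moves the barrier, counted from the reactant at its lowest located minimum, by 0.8 kcal/mol, which counts as about the same. Finally, going from the gas phase to the SMD (solvation model based on density) continuum model of toluene at B3LYP-D3(BJ)/def2-SVP, in electronic energy, raises the barrier, counted from the reactant at its lowest located minimum, by 2.0 kcal/mol.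

Where does the step lead? The step carries a reaction energy of 6.1 kcal/mol in electronic energy between the minima at the two ends of the path at ωB97M-V/def2-TZVP//B3LYP-D3(BJ)/def2-SVP in the gas phase. The path also has a reaction energy of 11.4 kcal/mol in electronic energy between the minima at the two ends of the path at B3LYP-D3(BJ)/def2-SVP in the gas phase. The step comes to a reaction energy of 7.3 kcal/mol in electronic energy between the separate, relaxed molecules of the two sides at ωB97M-V/def2-TZVP//B3LYP-D3(BJ)/def2-SVP in the gas phase. The blind forecast of 6.0 kcal/mol for the reaction energy in electronic energy between the separate, relaxed molecules of the two sides at ωB97M-V/def2-TZVP//B3LYP-D3(BJ)/def2-SVP in the gas phase came out 1.3 kcal/mol too low, which counts as a hit.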